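`COC(=O)C[N+:6](=[CH2:9])[O-:3].C1CC1[CH:4]=[CH2:5]`

The question: what does exchanging the cyclopropyl group on C4 for an acetamido group do to the barrier and the transition state of this nitrone cycloaddition?

The structures come first. The cyclopropyl member is drawn as `COC(=O)C[N+:6](=[CH2:9])[O-:3].C1CC1[CH:4]=[CH2:5]>>COC(=O)C[N:6]1[CH2:9][CH2:5][C@@H:4](C2CC2)[O:3]1`, and the acetamido member as `COC(=O)C[N+:6](=[CH2:9])[O-:3].CC(=O)N[CH:4]=[CH2:5]>>COC(=O)C[N:6]1[CH2:9][CH2:5][C@H:4](NC(C)=O)[O:3]1`. Both start from the same nitrone, `COC(=O)C[N+:6](=[CH2:9])[O-:3]`, which carries an ester-bearing methylene on N6 and has C9 and O3 as its reacting ends. In each alkene, C5 is a bare methylene end and C4 holds the varied group. In the cyclopropyl member C4 is bonded to a carbon of the three-membered ring, and in the acetamido member to the amide nitrogen. Two bonds form, C9-C5 and O3-C4, and a five-membered ring closes. The change therefore sits directly on an atom that gains a bond.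

The forecaster reasoned that the ester arm would make the nitrone a reasonable electron acceptor. It judged that the deciding factor would be how much electron density the alkene could push toward the dipole. It reasoned that the nitrogen lone pair would conjugate with the double bond and raise its filled orbital. The cyclopropyl ring was thought to be only a weak donor. The forecaster expected the acetamido barrier to lie below the cyclopropyl barrier and guessed a size for that gap.

What follows is electronic energy at ωB97M-V/def2-TZVP on geometries from B3LYP-D3(BJ)/def2-SVP in the gas phase, with each barrier counted from the separated molecules, wherever nothing else is named. The members are compared by their exo transition states, and the endo ones are left out. On the order of the two barriers, the blind forecast that the acetamido member would have the lower barrier holds: the barrier in electronic energy above the separated molecules at ωB97M-V/def2-TZVP//B3LYP-D3(BJ)/def2-SVP in the gas phase for the cyclopropyl member, 10.9 kcal/mol, is higher than that for the acetamido member, 9.2 kcal/mol. The blind forecast of 3.0 kcal/mol for the gap by which the acetamido member would lie below the other, both barriers taken in electronic energy above the separated molecules at ωB97M-V/def2-TZVP//B3LYP-D3(BJ)/def2-SVP in the gas phase, came out 1.3 kcal/mol too large, which counts as a hit. In the calculation, the barrier in electronic energy above the separated molecules at ωB97M-V/def2-TZVP//B3LYP-D3(BJ)/def2-SVP in the gas phase of the acetamido member lies 1.7 kcal/mol below that of the cyclopropyl member.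

Now the transition states. The bond to ask about at once is O3-C4, on the carbon that carries the varied group, and then C9-C5 at the bare end. By bond order is meant the Wiberg bond order in the IAO basis, at B3LYP-D3(BJ)/def2-SVP. As for the place of the saddle point on the path, the transition state is early in both members. The two members are about the same in the mean share of their change in bond order that the two forming bonds have made, the share of its change in bond order that C9-C5 has made and the share of its change in bond order that O3-C4 has made, all at the transition state. How evenly the two forming bonds change is a separate question, and here the synchronicity at the transition state of the acetamido member, 0.77, is smaller than that at the transition state of the cyclopropyl member, 0.86.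

The step ends in the five-membered rings of `COC(=O)CN1CC[C@@H](C2CC2)O1` and `COC(=O)CN1CC[C@H](NC(C)=O)O1`, and the reaction energy in electronic energy between the separate, relaxed molecules of the two sides at ωB97M-V/def2-TZVP//B3LYP-D3(BJ)/def2-SVP in the gas phase for the acetamido member, -39.9 kcal/mol, is lower than that for the cyclopropyl member, -37.5 kcal/mol. One comparison remains: the barrier in electronic energy above the separated molecules at B3LYP-D3(BJ)/def2-SVP in the gas phase for the acetamido member, 2.4 kcal/mol, is lower than that for the cyclopropyl member, 4.8 kcal/mol.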